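`Cl/[CH:6]=[CH:4]/[CH:7]=[CH2:3].N#CCOC(=O)[CH:9]=[CH2:1]`

The question is which quantity changes along with the barrier across six members of one ring closure that differ only in the group on C6.

The bonds change in a ring of six reacting atoms: C3, C7, C4 and C6 from the diene, C9 and C1 from the ester `[CH2:1]=[CH:9]C(=O)OCC#N`, which is the same molecule in every member. Two bonds form, C3-C1 and C6-C9, and none breaks as drawn. C7-C4 rises to a double bond, and C3-C7, C4-C6 and C1-C9 each drop to a single bond. For the chloro member the whole step is `Cl/[CH:6]=[CH:4]/[CH:7]=[CH2:3].N#CCOC(=O)[CH:9]=[CH2:1]>>N#CCOC(=O)[C@H:9]1[C@H:6](Cl)[CH:4]=[CH:7][CH2:3][CH2:1]1`. The product of every member is a six-membered carbon ring with one double bond, C7-C4, and with the varied group on C6 and the ester group on C9, two neighbouring ring atoms.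

What differs sits on the diene alone, and the labels of the reacting atoms are the same throughout. The dienes are `[CH2:3]=[CH:7]/[CH:4]=[CH:6]/Cl` for the chloro member, `[CH2:3]=[CH:7]/[CH:4]=[CH:6]/C` for the methyl member, `[CH2:3]=[CH:7]/[CH:4]=[CH:6]/Br` for the bromo member, `[CH2:3]=[CH:7]/[CH:4]=[CH:6]/C(F)(F)F` for the trifluoromethyl member, `[CH2:3]=[CH:7]/[CH:4]=[CH:6]/[N+](=O)[O-]` for the nitro member and `[CH2:3]=[CH:7]/[CH:4]=[CH:6]/F` for the fluoro member. In each of them C3 is a bare methylene end, and C6, the opposite end of the diene, bears the group. That group therefore stands directly on a reacting atom, on one of the two carbons of the new bond C6-C9. C9 bears the ester group in every member, and C1 is a methylene end. Read from the drawings, then, C6-C9 joins two carbons that each carry a group, and C3-C1 joins two that carry none.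

By the atom bound to C6, the members fall into three sets. The fluoro, chloro and bromo members hold a halogen atom there. The methyl and trifluoromethyl members hold a carbon atom there, with three hydrogens in the one and three fluorines in the other. The nitro member holds a nitrogen atom with a formal positive charge, and one of its two oxygens carries a formal negative charge.

How high is the barrier in each member? Unless something else is named, an energy here is an electronic energy at ωB97M-V/def2-TZVP on geometries from B3LYP-D3(BJ)/def2-SVP in the gas phase, and a barrier is counted from the separated molecules. Each member's transition state is the exo one; the endo paths are not compared here. In the calculation, the barrier in electronic energy above the separated molecules at ωB97M-V/def2-TZVP//B3LYP-D3(BJ)/def2-SVP in the gas phase for the chloro member, 15.5 kcal/mol, is higher than that for the methyl member, 14.1 kcal/mol. For the nitro and fluoro members, the barrier in electronic energy above the separated molecules at ωB97M-V/def2-TZVP//B3LYP-D3(BJ)/def2-SVP in the gas phase for the nitro member, 14.9 kcal/mol, and that for the fluoro member, 15.2 kcal/mol, are about the same. For the two remaining members, the calculation has it that the barrier in electronic energy above the separated molecules at ωB97M-V/def2-TZVP//B3LYP-D3(BJ)/def2-SVP in the gas phase for the trifluoromethyl member, 16.9 kcal/mol, is higher than that for the bromo member, 15.6 kcal/mol. Between them the six members cover a range of 2.8 kcal/mol between the lowest and the highest value of the barrier in electronic energy above the separated molecules at ωB97M-V/def2-TZVP//B3LYP-D3(BJ)/def2-SVP in the gas phase in the series.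

Which quantity goes along with these barriers? Take one at a time, beginning with the energy of the whole step, which compares the two drawn sides and leaves out the saddle point between them. In rising order of the reaction energy in electronic energy between the separate, relaxed molecules of the two sides at ωB97M-V/def2-TZVP//B3LYP-D3(BJ)/def2-SVP in the gas phase: the bromo member, -48.9 kcal/mol, and the nitro member, -48.7 kcal/mol, and the trifluoromethyl member, -48.2 kcal/mol, and the fluoro member, -48.1 kcal/mol, and the chloro member, -47.9 kcal/mol, about the same; the methyl member, -46.1 kcal/mol.

Next comes the saddle point itself. Three things can be asked there: how far the new bonds have come, how long C6-C9 is in each member, and what charge sits on the two carbons of that bond. The bond orders are of Wiberg's kind, in the IAO basis and the charges are IAO charges, at B3LYP-D3(BJ)/def2-SVP. The transition state is early in all six members. Which of the two new bonds has come further? Take the methyl and nitro members, which hold different atoms on C6. At the transition state of the methyl member, C6-C9 is less advanced than C3-C1, with a C3-C1 distance of 2.02 Å at the transition state of the methyl member. C3-C1 is further along than C6-C9 at the transition state of the nitro member, with a C3-C1 distance of 2.09 Å at the transition state of the nitro member.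

Now the bond whose carbon carries the varied group, in all six members. In rising order of the length of C6-C9 at the transition state: the nitro member, 2.46 Å, and the trifluoromethyl member, 2.48 Å, about the same; the fluoro member, 2.53 Å, and the chloro member, 2.54 Å, and the bromo member, 2.55 Å, about the same; the methyl member, 2.61 Å. Does that distance go along with the barrier? Among the six members, in every pair that differs in both, the lower barrier in electronic energy above the separated molecules at ωB97M-V/def2-TZVP//B3LYP-D3(BJ)/def2-SVP in the gas phase goes with the longer C6-C9 distance at the transition state; in one further pair the barrier differs though that distance does not.

Now the charges on the two carbons of that bond. C9, the carbon with the ester group, stands two bonds from the varied group. In rising order of the charge on C9 at the transition state: the fluoro member, -0.23 e, and the methyl member, -0.23 e, and the bromo member, -0.22 e, and the chloro member, -0.22 e, about the same; the trifluoromethyl member, -0.19 e, and the nitro member, -0.17 e, about the same. C6 is the carbon that bears the varied group itself. In rising order of the charge on C6 at the transition state: the bromo member, -0.18 e, and the trifluoromethyl member, -0.18 e, about the same; the chloro member, -0.12 e; the nitro member, -0.09 e; the methyl member, -0.06 e; the fluoro member, 0.20 e. Does that charge on C6 go along with the barrier? Among the six members, in six of the seven pairs that differ in both, the lower barrier in electronic energy above the separated molecules at ωB97M-V/def2-TZVP//B3LYP-D3(BJ)/def2-SVP in the gas phase goes with the more positive charge on C6 at the transition state, in the other one with the more negative; in one further pair the barrier differs though that charge does not.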